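What can be read off the drawn structures? The reactant `O[CH2:4][C:5]1([NH2:6])CO1` is a three-membered ring of two carbons and one oxygen. Its ring carbon C5 bears two groups outside the ring: an amino group, whose nitrogen is N6 and one of whose hydrogens is H6, and a hydroxymethyl group, whose carbon is C4. The other reactant, `[O:1]=[CH2:9]`, is a carbonyl carbon C9 with two hydrogens and the oxygen O1.

Which bonds have to change? The products are `[H]/[N:6]=[C:5]1/CO1` and `O[CH2:4][CH2:9][OH:1]`. The hydroxymethyl carbon leaves the ring carbon, so C5-C4 breaks, and C9-C4 forms. The hydrogen goes from nitrogen to oxygen: N6-H6 breaks and O1-H6 forms. C5-N6 rises to a double bond, and C9-O1 drops to a single bond. The six atoms C4, C5, N6, H6, O1 and C9 make up one ring at the transition state.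

What would one expect from the structures alone? The forecaster reasoned that handing a carbon from C5 to C9 should be costly, because a saturated carbon would have neither a lone pair nor a pi system to support it between two partners. It thought that the imine on the small ring would not help, and that the hydroxyl group on C4 would do little for negative charge gathering there. The forecaster judged that the unhindered carbonyl partner should keep the cost from going further up. For the hydrogen, the forecaster argued that the nitrogen would hold on more weakly than the oxygen would pull, so it expected H6 to lie roughly between the two atoms and somewhat nearer O1. It also expected the bond from H6 to nitrogen to have gone further in its change than the bond from H6 to oxygen.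

Where do the four distances stand at the saddle point? The calculation gives C9-C4 at 2.13 Å and O1-H6 at 1.58 Å and C5-C4 at 2.37 Å and N6-H6 at 1.07 Å at the transition state. On the oxygen side of the hydrogen, the forecast of 1.24 Å for O1-H6 came out 0.34 Å too short. On the nitrogen side, the forecast of 1.28 Å for N6-H6 came out 0.21 Å too long.

How far has each bond come? For what comes next, bond orders are Wiberg bond orders in the IAO basis and charges are IAO charges, at B3LYP-D3(BJ)/def2-SVP on the data set's geometries. For the carbon transfer the calculation finds that C5-C4 has made 72% of its change in bond order at the transition state, and C9-C4 has made 48% of its change in bond order. For the hydrogen transfer it finds that N6-H6 has made 23% of its change in bond order, and O1-H6 has made 20% of its change in bond order. Between the two carbon bonds, C5-C4 is further along than C9-C4 at the transition state. Between carbon and hydrogen transfer, at the transition state, C9-C4 is further along than N6-H6. On the two bonds to H6: the blind forecast that N6-H6 would be further along than O1-H6 at the transition state stays open: the calculation does not settle it.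

Where does the charge sit while C4 is held by neither carbon? The calculation gives a charge of -0.20 e on C4 at the transition state and a charge of 0.37 e on C5. The carbonyl oxygen carries a charge of -0.53 e on O1.

What does the saddle point look like as a whole? By the calculation, on average the four forming and breaking bonds stand at 41% of their change in bond order, and this is a central transition state.

How high is the barrier? For the energies, the level is B3LYP-D3/TZVP in the gas phase and the energies are given in electronic energy, unless something else is named; a barrier is counted from the separate reactants, each as the data set optimised it on its own. The energies are the RGD1 data set's own, at B3LYP-D3/TZVP; the set assigned the saddle point to this reaction with a trained classifier and reports no path followed from it at a DFT level; bond orders and charges are ours, at B3LYP-D3(BJ)/def2-SVP on the data set's geometries. The calculation gives a barrier of 59.4 kcal/mol in electronic energy at B3LYP-D3/TZVP in the gas phase (above the separate reactants, each as the data set optimised it on its own). Set against that, the blind forecast of 44.0 kcal/mol for the barrier in electronic energy at B3LYP-D3/TZVP in the gas phase (above the separate reactants, each as the data set optimised it on its own) came out 15.4 kcal/mol too low.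

How do the two sides compare? The calculation gives a reaction energy of 4.3 kcal/mol in electronic energy at B3LYP-D3/TZVP in the gas phase (between the molecules of the two sides, each as the data set optimised it on its own). For the way back it gives a reverse barrier of 55.1 kcal/mol in electronic energy at B3LYP-D3/TZVP in the gas phase (above the separate products, each as the data set optimised it on its own).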